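At the reactant end of the path stands one molecule, `N#C[C@H:9]([NH2:8])[CH:4]1CC1`. The carbon C9 carries four different things: a cyano group, the amino nitrogen N8, the hydrogen H9, and the ring carbon C4 of a cyclopropyl group.

The products are `C1C[CH2:4]1` and `[N-]=C=[C+:9][NH2:8]`. Reading one side against the other tells which bonds are involved. C9-C4 breaks, which sets the three-membered carbon ring free of the rest. C9-H9 breaks as well, and C4-H9 forms, so the hydrogen passes from C9 to the ring carbon and completes cyclopropane. What remains is a fragment in which C9 keeps only N8 and the carbon of the former cyano group, drawn with a positive charge on C9 and a negative charge on the terminal nitrogen.

The three reacting atoms C9, C4 and H9 are all mutually involved, so they make a ring of three atoms at the transition state. Several things are open. Where on the path does the transition state lie? How far has each of the three bonds come there? Do the changes run in a single sweep? And how high is the climb?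

Two conventions are needed for what comes next. For the bonds, the charges are IAO charges and the bond orders are of Wiberg's kind, in the IAO basis. For the energies, the level is B3LYP-D3(BJ)/def2-SVP in the gas phase and the energies are given in electronic energy, unless something else is named; a barrier is counted from the minimum at the reactant end of the path.

The place to look on the way up is the triangle itself: the distance from H9 to C4, the grip of C9 on H9, and the link between the two carbons. The calculation gives that at 23% of the stretch of the path in which the bonds change the electronic energy at B3LYP-D3(BJ)/def2-SVP in the gas phase is 56.0 kcal/mol above the minimum at the reactant end of the path, with C4-H9 at 1.91 Å (bond order 0.04), C9-H9 at 1.10 Å (0.88), C9-C4 at 2.16 Å (0.62).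

Where is the top of the path? According to the calculation, the transition state comes at 37% of the stretch of the path in which the bonds change, and judged by how far the bond changes have come, the transition state is central.

Which of the three bonds has come how far at that place? The calculation finds that at the transition state, C9-C4 is further along than C4-H9, and that at the transition state, C9-H9 is less advanced than C9-C4.

Is there a pause between the changes? In the calculation, along the path the bonds change in one stage.

How high is the top? The calculation gives a 70.7 kcal/mol barrier in electronic energy above the minimum at the reactant end of the path at B3LYP-D3(BJ)/def2-SVP in the gas phase. With the second energy method on the same geometry it gives a 78.4 kcal/mol barrier in electronic energy above the minimum at the reactant end of the path at ωB97M-V/def2-TZVP//B3LYP-D3(BJ)/def2-SVP in the gas phase.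

Beyond the top the same three distances are worth another look, now with the question of where H9 belongs and how the two fragments stand to each other. The calculation gives that at 74% of the stretch of the path in which the bonds change the electronic energy at B3LYP-D3(BJ)/def2-SVP in the gas phase is 55.7 kcal/mol above the minimum at the reactant end of the path, with C4-H9 at 1.10 Å (bond order 0.83), C9-H9 at 1.71 Å (0.11), C9-C4 at 2.65 Å (0.09).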